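Read `C/[C:9](=[CH:5]/[C:2](C(F)(F)F)=[O:7])[O:4][C:6](=O)CC#N>>C[C:9](/[CH:5]=[C:2](/C(F)(F)F)[O:7][C:6](=O)CC#N)=[O:4]` for the bonds that have to be made and broken: O7-C6 forms and O4-C6 breaks. As drawn, from left to right, this step is a 1,5-shift of an acyl group between the two oxygens of an enol ester of a 1,3-dicarbonyl compound.

The two oxygens, O4 and O7, stand at the ends of a three-carbon stretch, C9, C5 and C2. In the reactant, C9 is the enol carbon: it carries a methyl group, a double bond to C5 and the ester oxygen O4. C5 bears one hydrogen and is joined to C2 by a single bond. C2 is a ketone carbon, carrying a trifluoromethyl group and a double bond to O7. The acyl group hangs on O4 through its carbonyl carbon C6. Besides its own carbonyl oxygen, which carries no label, C6 carries a methylene group, and that methylene group carries a cyano group. Nothing within the acyl group changes; the step alters which oxygen holds C6.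

Four bonds of the stretch change their order as well. C2-C5 rises to a double bond, and C9-O4 rises to a double bond. O7-C2 drops to a single bond, and C5-C9 drops to a single bond.

In the product, O4 is the oxygen of a methyl ketone at C9, and O7 is the ester oxygen, on an enol carbon C2 that keeps the trifluoromethyl group.

Gas phase, electronic energies, barriers from the reactant at its lowest located minimum; the geometries come from B3LYP-D3(BJ)/def2-SVP. +0.6 kcal/mol: by so much this step's barrier moves from B3LYP-D3(BJ)/def2-SVP, 12.3 kcal/mol, to B3LYP-D3(BJ)/def2-TZVP, 12.9 kcal/mol. In its class, 208 steps computed alike, the same change comes to -0.1 kcal/mol in the median and to between -0.5 kcal/mol and +0.7 kcal/mol in eight of ten: this step lies inside that span. The class's median move, -0.1 kcal/mol, is small: what counts on a next step of this class computed alike is the allowance: the barrier at B3LYP-D3(BJ)/def2-SVP with the median added came within 0.8 kcal/mol of the barrier at B3LYP-D3(BJ)/def2-TZVP in eight of ten or more of these steps. For this step the sum is 12.2 kcal/mol and the barrier at B3LYP-D3(BJ)/def2-TZVP 12.9 kcal/mol: 0.7 kcal/mol apart, within the allowance; with nothing added the two barriers lie 0.6 kcal/mol apart; this step is itself among the 208 steps counted.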